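`C#[C:8][CH2:9][C:6](C)(C)[OH:1]`

Both reactions share one skeleton and one set of changing bonds. In each reactant a tertiary carbon C6 carries two methyl groups and the hydroxy oxygen O1, C6 is bonded to C9, and C9 is bonded to the alkyne carbon C8. In the products O1 sits on C8. O1-C8 forms, C9-C8 breaks, C6-O1 breaks, and C6-C9 rises to a double bond. The reacting atoms O1, C6, C9 and C8 form a ring of four atoms at the transition state. The hydrogen member is `C#[C:8][CH2:9][C:6](C)(C)[OH:1]>>C[C:6](C)=[CH2:9].C#[C:8][OH:1]` and the hydroxy member is `C#[C:8][CH:9](O)[C:6](C)(C)[OH:1]>>C[C:6](C)=[CH:9]O.C#[C:8][OH:1]`. The single change is at C9, where one hydrogen is replaced by a hydroxy group. C9 is an atom that gives up its bond to C8, and the new group is therefore attached directly to a reacting atom. How high is each barrier? How is the charge at C9 and C8 distributed at each saddle point? How far has each bond changed there? For the energies, the level is B3LYP-D3/TZVP in the gas phase and the energies are given in electronic energy, unless something else is named; a barrier is counted from the reactant as the data set optimised it on its own. The energies are the RGD1 data set's own, at B3LYP-D3/TZVP; the set assigned each saddle point to its reaction with a trained classifier and reports no path followed from any of them at a DFT level; bond orders and charges are ours, at B3LYP-D3(BJ)/def2-SVP on the data set's geometries. According to the calculation, going from the hydrogen member to the hydroxy member lowers the barrier in electronic energy at B3LYP-D3/TZVP in the gas phase (above the reactant as the data set optimised it on its own) by 5.3 kcal/mol, from 74.9 kcal/mol to 69.6 kcal/mol. The transition states are described by charges and bond orders: the charges are IAO charges and the bond orders are of Wiberg's kind, in the IAO basis, at B3LYP-D3(BJ)/def2-SVP on the data set's geometries. The varied group stands on C9. On that atom, the charge on C9 at the transition state of the hydrogen member, -0.29 e, is more negative than that at the transition state of the hydroxy member, 0.05 e. Its departing neighbour is C8, where the charge on C8 at the transition state of the hydroxy member, 0.05 e, is more negative than that at the transition state of the hydrogen member, 0.09 e. The bond between these two atoms is set against the two bonds to O1, member by member. In the parent compound, at the transition state of the hydrogen member, O1-C8 is further along than C9-C8, and at the transition state of the hydrogen member, C9-C8 is less advanced than C6-O1. With the extra oxygen on C9, O1-C8 is further along than C9-C8 at the transition state of the hydroxy member, and at the transition state of the hydroxy member, C6-O1 is further along than C9-C8. On the remaining quantities, the two members are about the same in the share of its change in bond order that O1-C8 has made, the share of its change in bond order that C9-C8 has made, the share of its change in bond order that C6-O1 has made, the charge on C6 and the charge on O1, all at the transition state. As to the position of each saddle point between its two sides, the transition state is central in both members. For the product side, made up of an alkene and the hydroxyalkyne `C#CO`, the reaction energy in electronic energy at B3LYP-D3/TZVP in the gas phase (between the molecules of the two sides, each as the data set optimised it on its own) for the hydrogen member, 32.1 kcal/mol, is higher than that for the hydroxy member, 26.9 kcal/mol.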